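`c1ccc([C:8]([CH:4]=[CH2:2])=[CH2:9])cc1.N#C[C:6]#[CH:1]>>N#C[C:6]1=[CH:1][CH2:2][CH:4]=[C:8](c2ccccc2)[CH2:9]1`

`C[C:8]([CH:4]=[CH2:2])=[CH2:9].N#C[C:6]#[CH:1]>>C[C:8]1=[CH:4][CH2:2][CH:1]=[C:6](C#N)[CH2:9]1`

Read from left to right, both reactions drawn here are of one class: each is a Diels-Alder reaction with an alkyne as the dienophile.

The alkyne is the same molecule in the phenyl member and in the methyl member: C1, which bears one hydrogen, is triply bonded to C6, and C6 carries a cyano group. The diene chain is also common to both: C9 is a methylene end doubly bonded to C8, a single bond joins C8 to C4, and C4 is doubly bonded to C2, the other methylene end. Two bonds form in each reaction, C2-C1 at one end of the diene and C9-C6 at the other, and none breaks. In the same step, C2-C4 and C8-C9 each drop to a single bond, C4-C8 rises to a double bond, and C1-C6 goes from a triple to a double bond. The one group that changes stands on C8: a phenyl ring in the phenyl member, a methyl group in the methyl member. C8 is an inner carbon of the diene and gains no new bond, but it stands next to C9, which gains the bond to C6. Each product is a six-membered ring of C1, C2, C4, C8, C9 and C6, with double bonds at C1-C6 and C4-C8 and with C2 and C9 as its methylene carbons.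

For either member a barrier is the height above the separated molecules; the numbers compared are barriers at B3LYP-D3(BJ)/def2-SVP in the gas phase; two barriers that lie 1.0 kcal/mol or less apart count as too close to call; the geometries come from B3LYP-D3(BJ)/def2-SVP for both kinds of energy, the harmonic frequencies from the same level; for the free energies every molecule counts as an ideal gas at 1 atm and 298.15 K; at the saddle point the two molecules move as one: of two molecules' translation and rotation only one molecule's is left, and the free energy counts that loss where the electronic energy does not.

In electronic energy one finds a barrier of 12.2 kcal/mol for the phenyl member and of 13.8 kcal/mol for the methyl member: the phenyl member has the lower barrier, by 1.6 kcal/mol.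

The phenyl member comes to a barrier of 24.2 kcal/mol in free energy, the methyl member to one of 25.2 kcal/mol; at 1.0 kcal/mol apart the two are too close to call.

The barriers move by +12.0 kcal/mol for the phenyl member and by +11.4 kcal/mol for the methyl member between electronic energy and free energy; taken as the methyl member's barrier less the phenyl member's, the gap is +1.6 kcal/mol in electronic energy and +1.0 kcal/mol in free energy, a move of 0.6 kcal/mol.

Among 215 counted pairs that 239 reactions of the class form, the sizes of the moves have these medians: 12.5 kcal/mol for a barrier, 0.4 kcal/mol for a gap; for eight of ten gaps the move is 0.7 kcal/mol or less; the order that is called in electronic energy, in 138 pairs, stands in free energy in 126, is turned round in none and is too close to call in 12; this pair is among those counted.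

When a further pair of the class is taken up, what the gap is in electronic energy serves as the estimate in free energy, and eight of ten stay within 0.7 kcal/mol of that; the barriers themselves move at least twice as far: 12.5 kcal/mol in the median against 0.4 kcal/mol; the 0.7 kcal/mol comes from the spread of the gaps' moves and says nothing of the error of the harmonic treatment.

This pair's gap moves by 0.6 kcal/mol, within the allowance of 0.7 kcal/mol; the phenyl member has the lower barrier in electronic energy; in free energy the two are too close to call.

How often such an estimate holds was counted on some computed cases of the class; for further cases it may hold less often.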